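Notes to self on `N[C:2](O[CH:3](N)[CH2:7][NH2:6])=[O:5]>>N[C:2]1([OH:5])O[CH:3]1N.[NH:6]=[CH2:7]`. Start with what sits where in the reactant `N[C:2](O[CH:3](N)[CH2:7][NH2:6])=[O:5]`. C2 is the carbonyl carbon: it carries an amino group, the carbonyl oxygen O5 and an ether oxygen. That ether oxygen leads on to C3, which carries an amino group of its own and the methylene carbon C7. C7 is joined to N6, the end amine nitrogen, and H6 is one of the hydrogens on N6.

Now the bookkeeping. C3-C2 forms, and with the ether oxygen already bridging the two carbons a three-membered ring closes, giving `N[CH:3]1O[C:2]1(N)[OH:5]`. C3-C7 breaks. N6-H6 breaks and O5-H6 forms, so the hydrogen moves from the amine end to the carbonyl oxygen, which becomes a hydroxyl group. C7-N6 rises to a double bond and C2-O5 drops to a single bond. The two-atom piece leaves as `[CH2:7]=[NH:6]`. The reacting atoms C2, C3, C7, N6, H6 and O5 make up a ring of six atoms at the transition state.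

What would one expect from the drawing alone? The forecaster reasoned that a carbonyl bond is traded for a weak ring bond and that the leaving imine should repay only part of that. It therefore expected a transition state late on the path. On timing, the forecaster pictured the hydrogen shift as the leader. It reasoned that moving H6 toward O5 would make C2 ready to accept C3, so that N6-H6 should change before C3-C2. The forecaster concluded that the path would run in two stages through one transition state, hydrogen transfer and then the heavy atoms. For the height, the forecaster thought of the small ring and the lost carbonyl and expected a very costly step.

Two conventions for everything below. On energies: unless something else is named, an energy here is an electronic energy at B3LYP-D3(BJ)/def2-SVP in the gas phase, and a barrier is counted from the minimum at the reactant end of the path. On bonds: the bond orders are of Wiberg's kind, in the IAO basis.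

Now walk the path from the reactant end. The thing to look at near the start of the stretch is where the four forming and breaking bonds stand, and what the energy is there: 2% into the stretch of the path in which the bonds change, the electronic energy at B3LYP-D3(BJ)/def2-SVP in the gas phase stands at 46.3 kcal/mol above the minimum at the reactant end of the path; C3-C2 is 2.17 Å long (bond order 0.04), O5-H6 is 1.95 Å long (0.04), C3-C7 is 1.88 Å long (0.82), N6-H6 is 1.02 Å long (0.88).

Next, look at the middle of the stretch and check the two carbon-carbon bonds against the two bonds to H6: 49% into that stretch the energy stands at 78.9 kcal/mol; C3-C2 is 1.88 Å long (bond order 0.27), O5-H6 is 1.70 Å long (0.10), C3-C7 is 2.27 Å long (0.49), N6-H6 is 1.03 Å long (0.80).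

Which of the breaking bonds goes ahead of the hydrogen? As for the sequence, along the path N6-H6 lags behind C3-C7. The same question for the new bond to oxygen: along the path O5-H6 lags behind C3-C7. And for the two bonds to H6, along the path N6-H6 and O5-H6 change together.

Where is the top? The calculation says that the transition state lies at 70% of the stretch of the path in which the bonds change. On the position of the transition state: the blind forecast that the transition state would be late does not hold: judged by how far the bond changes have come, the transition state is central. On the shape of the path: the forecast that the path would run in two stages does not hold: the path has a single stage. On the sequence of hydrogen loss and ring closure: the forecast that N6-H6 would change before C3-C2 along the path has the numbers leaning against it: at the middle of the stretch they put C3-C2 ahead, though not by enough on every measure for a firm call.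

Finally the height. For the climb the calculation gives an 86.9 kcal/mol barrier in electronic energy above the minimum at the reactant end of the path at B3LYP-D3(BJ)/def2-SVP in the gas phase. The single-point check on the same geometries gives an 89.8 kcal/mol barrier in electronic energy above the minimum at the reactant end of the path at ωB97M-V/def2-TZVP//B3LYP-D3(BJ)/def2-SVP in the gas phase. On the barrier: the blind forecast of 62.0 kcal/mol for the barrier in electronic energy above the minimum at the reactant end of the path at B3LYP-D3(BJ)/def2-SVP in the gas phase came out 24.9 kcal/mol too low.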